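Student: How can I put a number on the barrier of this rearrangement before anything is computed for it?

Tutor: Begin with the drawings. The reactant is `C[O:3][CH2:7][CH:2](N)[NH:8]C` and the product is `C[O:3][CH:2](N)[CH2:7][NH:8]C`. In the reactant the methoxy oxygen O3 is bonded to the methylene carbon C7, and the methylamino nitrogen N8 is bonded to the neighbouring carbon C2, which also carries a primary amino group. In the product the two have changed places. That takes four changes: C7-N8 forms, C2-O3 forms, C7-O3 breaks, C2-N8 breaks. C2 and C7 stay bonded to one another throughout, and at the transition state the reacting atoms form a ring of four atoms. Which other reactions change the same bonds?

The members of the class share this much: C7-N8 and C2-O3 form, and C7-O3 and C2-N8 break, from one reactant molecule, in the RGD1 data set, computed anew at B3LYP-D3(BJ)/def2-SVP. Nothing else is shared by rule. The numbers of the class are counted over the 52 reactions of this class from the RGD1 data set that we have computed anew, each with a path of our own that joins its two ends.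

Before an energy is named, the convention: unless something else is named, an energy here is an electronic energy at ωB97M-V/def2-TZVP on geometries from B3LYP-D3(BJ)/def2-SVP in the gas phase, and a barrier is counted from the minimum at the reactant end of the path. How high do the barriers of this collection lie? The anchor is a median barrier of the class of 80.5 kcal/mol in electronic energy above the minimum at the reactant end of the path. Toward the upper end of the spread stands a 90th-percentile barrier of the class of 88.6 kcal/mol. A median is a count over the collection; it is not the barrier of our molecule. What about the energy between the two ends? There the count yields a median reaction energy of the class of 0.1 kcal/mol in electronic energy.

Now the step from the collection to our case. How near does it come? Here the class card's estimate of 80.6 kcal/mol for the barrier in electronic energy above the minimum at the reactant end of the path at ωB97M-V/def2-TZVP//B3LYP-D3(BJ)/def2-SVP in the gas phase, made without this reaction, came out 0.3 kcal/mol too high. That number is not a calculation of this reaction. How good is such a number over the whole collection? The test of the card on itself returns a mean absolute error of 4.8 kcal/mol for the card's own estimate of the barrier in electronic energy (the median of the other members), each member left out in turn.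

What does the molecule's own path say? For the climb the calculation finds a barrier of 80.3 kcal/mol in electronic energy above the minimum at the reactant end of the path at ωB97M-V/def2-TZVP//B3LYP-D3(BJ)/def2-SVP in the gas phase. Between reactant and product lies a reaction energy of 3.0 kcal/mol in electronic energy between the minima at the two ends of the path at ωB97M-V/def2-TZVP//B3LYP-D3(BJ)/def2-SVP in the gas phase.

The lengths remain. Where do the two bonds to oxygen stand in the collection? The counts show a median C7-O3 length of 2.32 Å at the transition states of the class, a 10th-percentile C7-O3 length of 1.88 Å and a 90th-percentile C2-O3 length of 2.43 Å. How do the card's lengths for our case compare with its saddle point? For the two bonds to nitrogen, the class card's estimate of 1.69 Å for C7-N8 at the transition state, made without this reaction, came out 0.09 Å too long, and the class card's estimate of 1.68 Å for C2-N8 at the transition state, made without this reaction, came out 0.04 Å too short. For the two bonds to oxygen, the class card's estimate of 2.32 Å for C7-O3 at the transition state, made without this reaction, came out 0.12 Å too long, and the class card's estimate of 2.27 Å for C2-O3 at the transition state, made without this reaction, came out 0.23 Å too short. The optimised saddle point itself has 1.60 Å for C7-N8 and 2.50 Å for C2-O3 and 2.20 Å for C7-O3 and 1.72 Å for C2-N8 at the transition state. Which of the two oxygen contacts is the closer one? C7-O3 at the transition state, 2.20 Å, is shorter than C2-O3, 2.50 Å.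

A length alone does not tell how far a bond has changed, and for that a further measure is needed: by bond order is meant the Wiberg bond order in the IAO basis, at B3LYP-D3(BJ)/def2-SVP. Which of the two new bonds has come further? At the transition state, C7-N8 is further along than C2-O3. And of the two bonds that break? At the transition state, C7-O3 is further along than C2-N8. Where on the path does the summit lie? By the calculation, the saddle point is central.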